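Here is all you get to start with: `[c:8]12c(C)c(O)c(c(c1OC(C)([CH:1]2)C)C)C.O=S(=O)([CH:2]=[CH2:9])c1ccccc1>>c1(O)c(C)[c:8]2[C@H:1](C(C)(Oc2c(C)c1C)C)[CH2:9][CH:2]S(=O)(c1ccccc1)=O`. What catches the eye first? The forecaster thought of the unpaired electron on C1, which should be strongly stabilised by delocalisation into the ring through C8. The forecaster reasoned that the hydroxyl group, the ring oxygen and the three methyl groups would make that ring very electron-rich.

The change drawn is an attack of a carbon radical on an alkene bearing an acceptor group.

Now read the labels with me. C1 sits in the five-membered ring and is joined to the ring carbon C8. C9 is the methylene end of the alkene, and C2 carries the sulfonyl group. C1-C9 is the bond that forms.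

So how high should the barrier be? The forecaster expected the stabilisation of the radical to be largely lost on addition, which should give the step a real intrinsic barrier. Would anything help? The forecaster reasoned that the radical would be nucleophilic. Charge transfer from the ring to the sulfone should then help at the transition state. And what would work against it? The forecaster judged that the two methyl groups on the neighbouring quaternary carbon would hinder the alkene. The ring methyl group next to C8 should add to that hindrance. The forecaster assumed that the tighter transition state would add to the barrier in free energy. What about the geometry? The forecaster expected the transition state to be somewhat later than for a simple alkyl radical, and it expected the forming C1-C9 bond to remain long.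

Now let us turn to the calculation. For the numbers that come now, numbers mean gas-phase free energy (1 atm, 298 K, Grimme's treatment of low modes), counted from the partners' complex. Behind both energies and geometries stands OrbMol v2, which is a neural network potential.

How high is the climb, then? The step faces a barrier that comes to 18.1 kcal/mol. The blind forecast of 14.0 kcal/mol for the barrier proved 4.1 kcal/mol too low. And the energy balance of the step? Here you have a reaction energy of -4.6 kcal/mol between the path's two minima. The barrier is counted from a single arrangement and conformer of the partners, and a lower one may exist.

On to the structures. For the carbon-carbon double bond of the alkene, the calculation finds a C9-C2 separation of 1.32 Å at the reactant end of the path, a C9-C2 distance of 1.37 Å in the transition structure and a C9-C2 distance of 1.48 Å at the product end. Look next at the bond from the ring to the radical carbon, where you find C8-C1 measuring 1.39 Å at the reactant end, a C8-C1 distance of 1.43 Å at the transition state and a C8-C1 distance of 1.51 Å at the path's end.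

What of the new bond itself? The optimised structures give C1-C9 at 1.54 Å at the path's end and a C1-C9 distance of 2.14 Å at the saddle point. The guess of 2.27 Å for C1-C9 proved 0.13 Å too long. The potential imitates ωB97M-V/def2-TZVPD.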